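`[CH:5]#[N+:2][CH2-:3].CO[C:6](C)=[CH2:4]>>CO[C@@:6]1(C)[CH2:3][N:2]=[CH:5][CH2:4]1`

`[CH:5]#[N+:2][CH2-:3].C[C:6](C=O)=[CH2:4]>>C[C@:6]1(C=O)[CH2:3][N:2]=[CH:5][CH2:4]1`

Read from left to right, both reactions drawn here are of one class: each is a 1,3-dipolar cycloaddition of a nitrile ylide to an alkene.

What stays the same in both reactions is the nitrile ylide: three atoms in a row, C5, N2 and C3, with a carbon-nitrogen triple bond at the C5 end and a methylene carbon, C3, at the other. It carries a formal positive charge on N2 and a formal negative charge on C3. The alkene frame is shared too: a terminal methylene carbon, C4, doubly bonded to C6, and a methyl group on C6. In each reaction two bonds form, C5-C4 and C3-C6. No bond breaks as drawn, and C4-C6 drops to a single bond. The one group that changes sits on C6, an atom that gains a bond: the methoxy member has a methoxy group there, and the formyl member has a formyl group. Each product is a five-membered ring of C6, C3, N2, C5 and C4, with one carbon-nitrogen double bond in the ring, and C6 keeps its methyl group and its methoxy or formyl group.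

The energies at both levels rest on the geometries optimised at B3LYP-D3(BJ)/def2-SVP; the barriers are told in electronic energy, in the gas phase; the two barriers have one kind of zero: the separated molecules; a gap is called only where it is larger than 1.0 kcal/mol.

The barriers at M06-2X/def2-TZVP are 15.5 kcal/mol for the methoxy member and 2.4 kcal/mol for the formyl member, a gap of 13.1 kcal/mol with the formyl member as the lower.

At ωB97M-V/def2-TZVP the calculation gives 15.5 kcal/mol for the methoxy member and 2.7 kcal/mol for the formyl member: the two lie 12.8 kcal/mol apart, and the formyl member has the lower barrier.

With the change of level the methoxy member's barrier moves by 0.0 kcal/mol and the formyl member's by +0.3 kcal/mol; the gap, the formyl member's barrier less the methoxy member's, goes from -13.1 kcal/mol to -12.8 kcal/mol: a move of 0.3 kcal/mol.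

For the 72 pairs counted in this class, which 93 reactions make up, the sizes of the moves have these medians: 0.3 kcal/mol for a barrier, 0.2 kcal/mol for a gap; for eight of ten gaps the move is 0.4 kcal/mol or less; where the gap is called at M06-2X/def2-TZVP, in 62 pairs, the order holds at ωB97M-V/def2-TZVP in 59, turns in none and is too close to call in 3; the count holds this pair too.

Should a further pair of this class come up, carry the gap over from M06-2X/def2-TZVP to ωB97M-V/def2-TZVP unchanged and allow 0.4 kcal/mol, which covers eight cases of ten; against a gap's 0.2 kcal/mol, a barrier's own median move is 0.3 kcal/mol: more, but not twice as much; these numbers are on the change of level alone, not on how true either level is.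

Here the gap moves by 0.3 kcal/mol and so lies within the 0.4 kcal/mol that eight of ten keep; and the order stands: the lower barrier is the formyl member's at M06-2X/def2-TZVP and at ωB97M-V/def2-TZVP.

How often such an estimate holds was counted on some computed cases of the class; for further cases it may hold less often.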